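Question: how high is the barrier of the exchange `C[CH2:5]C.N[N:2](O)[CH:4]=O>>C[CH:5](C)[CH:4]=O.N[NH:2]O`, and how does that number differ among the levels applied to the same optimised structures?

At the saddle point the reacting atoms C5, H5, N2 and C4 form a ring of four atoms, and all the bonds that change lie in it. Read the two molecules as drawn. In `C[CH2:5]C` the middle carbon C5 carries two methyl groups and the hydrogen H5. In `N[N:2](O)[CH:4]=O` the nitrogen N2 carries an amino group, a hydroxyl group and the formyl carbon C4. On the product side, `C[CH:5](C)[CH:4]=O` has the formyl carbon on C5, and `N[NH:2]O` has the former H5 on N2. Two bonds break, C5-H5 and N2-C4. Two bonds form, C5-C4 and H5-N2. The formyl group and the hydrogen trade places between carbon and nitrogen, and the carbonyl oxygen, the amino group, the hydroxyl group and the methyl groups stay where they were.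

Three things are open. How high does the saddle point lie above the two separate molecules? What does each of the other levels give as a single point on the same optimised structures? Which side of the equation lies lower in energy?

A convention comes ahead of any energy: the level is B3LYP-D3(BJ)/def2-SVP in the gas phase and the energies are given in electronic energy, unless something else is named; a barrier is counted from the separated molecules.

For the barriers, on the geometries optimised at B3LYP-D3(BJ)/def2-SVP, the saddle point's and those of the minima on both sides, the barrier in electronic energy above the separated molecules in the gas phase comes to 67.4 kcal/mol at B3LYP-D3(BJ)/def2-SVP, 73.7 kcal/mol at B3LYP/def2-SVP and 71.1 kcal/mol at M06-2X/def2-TZVP.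

The reaction energies belong to a paragraph of their own. The geometry's own level yields a 14.0 kcal/mol reaction energy in electronic energy between the separate, relaxed molecules of the two sides at B3LYP-D3(BJ)/def2-SVP in the gas phase. The second level yields a 14.8 kcal/mol reaction energy in electronic energy between the separate, relaxed molecules of the two sides at B3LYP/def2-SVP//B3LYP-D3(BJ)/def2-SVP in the gas phase. The third level yields a 10.6 kcal/mol reaction energy in electronic energy between the separate, relaxed molecules of the two sides at M06-2X/def2-TZVP//B3LYP-D3(BJ)/def2-SVP in the gas phase.

Now the shifts of the barrier, taken in the same order of levels. For the first comparison, set against B3LYP-D3(BJ)/def2-SVP, B3LYP/def2-SVP//B3LYP-D3(BJ)/def2-SVP raises the barrier, counted from the separated molecules, by 6.3 kcal/mol, both in electronic energy in the gas phase. For the second, set against B3LYP-D3(BJ)/def2-SVP, M06-2X/def2-TZVP//B3LYP-D3(BJ)/def2-SVP raises the barrier, counted from the separated molecules, by 3.7 kcal/mol, both in electronic energy in the gas phase.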